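What does this open-chain ketene become when its two ends join, and what can be said of the step between its two sides?

Look at the groups at the two ends of the chain in `CCC(=O)/[C:5]([CH:1]=[CH2:6])=[CH:9]/[C:3](C)=[C:2]=O>>CCC(=O)[C:5]1=[CH:1][CH2:6][C:2](=O)[C:3](C)=[CH:9]1`. As drawn, from left to right, this step is a six-electron ring closure of a dienylketene to a cyclohexa-2,4-dienone. The left side is one open-chain molecule. At one end stands C2, the central carbon of the ketene unit, and C3 next to it carries a methyl group. At the other end stands C6, a methylene carbon at the tip of the vinyl group. Along the chain, C5 carries a propanoyl group and C9 a single hydrogen. The right side is again one molecule, built on a six-membered carbon ring. In it, C2 is a ketone carbon and C6 a ring methylene carbon. The new bond on the product side is C2-C6, which forms between those two ends. No bond is lost outright. C2-C3 drops to a single bond, C9-C5 drops to a single bond, and C1-C6 drops to a single bond. C3-C9 rises to a double bond, and C5-C1 rises to a double bond.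

The two reaction energies told here are taken between the minima at the two ends of the path, as the product side's energy less the reactant side's; the class is one in which one molecule becomes another; a single level serves throughout, B3LYP-D3(BJ)/def2-SVP in the gas phase, for geometries and harmonic frequencies too; 298.15 K, every species an ideal gas at 1 atm. In electronic energy the reaction energy is -32.4 kcal/mol, in free energy -29.5 kcal/mol: this step's correction comes to +2.9 kcal/mol. +2.0 kcal/mol is the entropy term by itself: with the count of molecules unchanged, translation carries over and rotation nearly so; zero-point energy and thermal enthalpy make up the other +0.9 kcal/mol of the correction. For the 550 computed steps of whatever class in which one molecule becomes another, the largest with 23 non-hydrogen atoms, the corrections have their median at +0.7 kcal/mol; -1.8 kcal/mol to +3.6 kcal/mol holds four in five; where no class is known, add 0.7 kcal/mol to the electronic reaction energy and keep a margin of 2.9 kcal/mol. +2.8 kcal/mol is the median correction of 67 counted steps of this one class; four in five of them lie from +2.4 kcal/mol to +3.3 kcal/mol; the step told here stands inside that range. The class's rule gives a further step's reaction energy in free energy as its electronic reaction energy plus 2.8 kcal/mol, give or take 0.5 kcal/mol, that range's farthest reach from its median; such a margin covers the correction alone and says nothing of how accurate either reaction energy is. Here the rule by the count of molecules yields -31.7 kcal/mol and the calculation -29.5 kcal/mol: a gap of 2.2 kcal/mol, inside that rule's margin of 2.9 kcal/mol. With the class's median instead, -32.4 kcal/mol plus 2.8 kcal/mol makes -29.6 kcal/mol, 0.1 kcal/mol away from the computed -29.5 kcal/mol, inside the class's margin of 0.5 kcal/mol; the nearer estimate is the class's.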